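`c1ccc([N-:1][N+:3]#[CH:9])cc1.Fc1cc(F)cc([C:7]#[N:8])c1`

The bonds to be made are C9-N8 and N1-C7, as drawn in `c1ccc([N-:1][N+:3]#[CH:9])cc1.Fc1cc(F)cc([C:7]#[N:8])c1>>Fc1cc(F)cc(-[c:7]2[n:1](-c3ccccc3)[n:3][cH:9][n:8]2)c1`. As drawn, from left to right, this step is a 1,3-dipolar cycloaddition of a nitrile imine to a cyano group. No bond is drawn as breaking: C9-N3 and N8-C7, triple bonds in the two reactants, remain in place as bonds of the new ring. In the reactant with the phenyl group, N1 bears that group and a formal negative charge, N3 bears a formal positive charge, and C9 carries a hydrogen at the end of the chain. The other reactant offers a cyano group, C7 and N8, on a ring that carries two fluorine atoms, each meta to it. Each end of the chain N1, N3, C9 meets one end of the cyano group: N1 pairs with C7, and C9 pairs with N8. The product holds a five-membered ring of C7, N1, N3, C9 and N8, with the phenyl group on N1 and the difluorophenyl group on C7.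

The calculation locates a saddle point between these two sides, and there the reacting atoms form a ring of five atoms. That saddle point and the minima on both sides were optimised at B3LYP-D3(BJ)/def2-SVP; every other level in this discussion is a single point on those geometries. The discussion stays with one saddle point and three levels, and it ranks none of them. How high does the saddle point stand at each level, how much energy separates the two sides, and how far does each single point lie from the level of the optimisation?

The setting, unless another is named: electronic energy, B3LYP-D3(BJ)/def2-SVP, the gas phase, with a barrier measured from the separated molecules. The optimised structures come with a barrier of 3.3 kcal/mol above the separated molecules, in electronic energy at B3LYP-D3(BJ)/def2-SVP in the gas phase. The next single point yields a barrier of 2.8 kcal/mol above the separated molecules, in electronic energy at PBE0-D3(BJ)/def2-SVP//B3LYP-D3(BJ)/def2-SVP in the gas phase. The remaining single point yields a barrier of 6.0 kcal/mol above the separated molecules, in electronic energy at ωB97X-D/def2-SVP//B3LYP-D3(BJ)/def2-SVP in the gas phase.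

Now the two sides of the reaction. For the optimised minima, the calculation finds a -80.2 kcal/mol reaction energy between the separate, relaxed molecules of the two sides, in electronic energy at B3LYP-D3(BJ)/def2-SVP in the gas phase. The next single point yields a -91.1 kcal/mol reaction energy between the separate, relaxed molecules of the two sides, in electronic energy at PBE0-D3(BJ)/def2-SVP//B3LYP-D3(BJ)/def2-SVP in the gas phase. The remaining single point yields a -90.1 kcal/mol reaction energy between the separate, relaxed molecules of the two sides, in electronic energy at ωB97X-D/def2-SVP//B3LYP-D3(BJ)/def2-SVP in the gas phase.

What separates each single point from the level of the optimisation? Going from B3LYP-D3(BJ)/def2-SVP to PBE0-D3(BJ)/def2-SVP//B3LYP-D3(BJ)/def2-SVP, in electronic energy in the gas phase, moves the barrier, counted from the separated molecules, by 0.5 kcal/mol: the two values count as about the same. Then, for the remaining single point, going from B3LYP-D3(BJ)/def2-SVP to ωB97X-D/def2-SVP//B3LYP-D3(BJ)/def2-SVP, in electronic energy in the gas phase, raises the barrier, counted from the separated molecules, by 2.7 kcal/mol. Outside that comparison, ωB97M-V/def2-TZVP gives this step a reaction energy of -83.6 kcal/mol on the same geometries. ωB97M-V/def2-TZVP also gives this step a barrier of 7.2 kcal/mol, though there it is not clearly the better level.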